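A: Here is the step. `[Rh+2:5]<-1<-2<-3<-4(<-[n:6]5c(c(OC)cnc5-c5[cH:1]cccn5)[NH:3]Cc5ccccc5C)([O:7]C(=[O:4])C)<-[c-]5(C)[c]1(C)[c]2([c]4([c]35C)C)C>>[Rh+2:5]<-1<-2<-3<-45(<-[c-]6(C)[c]1(C)[c]4(C)[c]3([c]62C)C)(<-[O:7]=C([OH:4])C)<-[n:6]1c([NH:3]Cc2c(cccc2)C)c(OC)cnc1-c1nccc[c:1]15`

B: In the drawing Rh5-C1 and H1-O4 form while C1-H1 breaks.

A: What kind of event is that?

B: What happens here is a carbon-hydrogen cleavage at rhodium in which a bound carboxylate takes the hydrogen.

A: What sits on the metal?

B: The ligands of Rh5 at the start include pentamethylcyclopentadienyl and acetate. N6, a nitrogen of a pyrimidine ring, is bonded there as well. That pyrimidine bears a methoxy group, a pyridine ring carrying C1 and H1, and a secondary amine whose nitrogen holds H3 and a methylbenzyl group.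

A: And in the final drawing?

B: Rh5, N6, C1 and the two carbons joining the aromatic rings make up a five-membered ring, and the acetate has become acetic acid, held on Rh5 through O7.

A: Where do the shapes come from?

B: Behind both geometries and energies stands OrbMol v2, a neural network potential.

A: How far off is C1 at the start?

B: At the start C1 is within reach of Rh5, a contact that is not drawn.

A: How does the hydrogen transfer look along the path?

B: C1-H1 is 1.08 Å before the step and 1.34 Å in the transition state. At the saddle point H1-O4 is 1.32 Å, after the step 0.98 Å. The angle C1-H1-O4 measures 167° at the saddle.

A: And around the metal?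

B: Rh5-C1 comes to 2.21 Å in the transition state, against 2.60 Å before the step and 2.04 Å after the step. Rh5-O7 goes from 2.07 Å before the step to 2.12 Å in the transition state and to 2.18 Å after the step. The angle O7-Rh5-C1 measures 101° at the saddle point. The angle N6-Rh5-C1 is 77° in the transition state and 78° after the step.

A: What does H3 do on the way?

B: The distance H3···O7 comes to 2.1 Å at the transition state, against 2.0 Å before the step and 2.5 Å after the step.

A: And the energies?

B: OrbMol v2 aims to copy ωB97M-V/def2-TZVPD, and a small network taught at that level on similar steps corrected the electronic energies. The complex bears one positive charge overall, and the counterion was left out. The measure is gas-phase electronic energy, from the starting form. The path passes through a saddle point 13.1 kcal/mol above the start. The path began from one initial conformer. Counted from the start, the final form is 1.0 kcal/mol lower. Zero-point energy is left out of the electronic energies.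

A: What does the zero leave out?

B: The start is the form with one carboxylate arm free, and the cost of getting there from the chelate is left out.

A: And the rest of the cycle?

B: Just this one step of the cycle was calculated.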